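`O=[N+]([O-])c1ccc([C:4]#[N+:1][N-:7][C:3](c2ccccc2)=[O:5])cc1`

The bond to be made is C4-O5, and no bond is broken outright: `O=[N+]([O-])c1ccc([C:4]#[N+:1][N-:7][C:3](c2ccccc2)=[O:5])cc1>>O=[N+]([O-])c1ccc(-[c:4]2[o:5][c:3](-c3ccccc3)[n:7][n:1]2)cc1`.

The step drawn here, read from left to right, is a ring closure of an N-acyl nitrile imine to a 1,3,4-oxadiazole.

What is the reactant? It is one open chain of five atoms, running C4, N1, N7, C3, O5, with a formal plus charge on N1 and a formal minus charge on N7. The nitro group carries its own pair of formal charges, away from this chain. None of the five chain atoms bears a hydrogen.

What sits at the two carbons of the chain? C4 bears a phenyl ring with a nitro group para to it, and a triple bond joins it to N1. C3 bears an unsubstituted phenyl ring, with a single bond to N7 and a double bond to O5. O5 has no partner other than C3.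

What does the new bond make? The product holds a five-membered ring, in which O5 stands between C4 and C3, and N1 stands next to N7.

What becomes of the bonds next to the new one? Written with alternating single and double bonds, the ring has these changes: C3-O5 drops to a single bond, N7-C3 rises to a double bond, and C4-N1 goes from a triple bond to a double bond. The formal charges on N1 and N7 are gone in the product.

A solvent model enters by single points alone, on the geometries optimised in the gas phase; one level serves throughout, B3LYP-D3(BJ)/def2-SVP, and the energies are electronic; each barrier stands above the reactant at its lowest located minimum.

This step's barrier stands at 6.1 kcal/mol in the gas phase and at 7.9 kcal/mol in a conductor-like polarizable continuum model of acetonitrile; that makes a shift of +1.8 kcal/mol.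

With 134 steps of this class counted, a median shift of +1.5 kcal/mol is found, and a span of +0.6 kcal/mol to +1.9 kcal/mol for eight of ten; this step is one of the counted; it lies within that span.

Turning to a further step of this class, to get the barrier in the conductor-like model of acetonitrile, add 1.5 kcal/mol to the one in the gas phase, the margin being 0.9 kcal/mol, the farthest that the span runs from its median; the margin is on the shift alone, not on how true the continuum model is; with 0.9 kcal/mol of margin on 1.5 kcal/mol, eight cases of ten share the sign of the shift, while its size runs from +0.6 kcal/mol to +1.9 kcal/mol.

On the present step 6.1 kcal/mol plus 1.5 kcal/mol comes out at 7.6 kcal/mol, while the conductor-like model of acetonitrile gives 7.9 kcal/mol; the gap, 0.3 kcal/mol, lies inside the margin; without the 1.5 kcal/mol of the rule the gap is 1.8 kcal/mol.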